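A forecaster was shown the structures of this step, the bonds that change, the level of theory, the medium and what was asked. It was shown no energy, no length and no bond order from the calculation, and all it could say about the step had to come from reading the drawing. The step as drawn is `C1CC1[N+:8](=[CH2:3])[O-:4].CN(C)C(=O)C[C:1]#[CH:6]>>CN(C)C(=O)C[C:1]1=[CH:6][CH2:3][N:8](C2CC2)[O:4]1`. The step drawn here, read from left to right, is a 1,3-dipolar cycloaddition of a nitrone to an alkyne. Partner A is `[CH2:3]=[N+:8]([O-:4])C1CC1`, which bears C3, O4 and N8, and partner B is `[CH:6]#[C:1]CC(=O)N(C)C`, which bears C1 and C6.

The drawing itself gives the following. In partner A the methylene carbon C3 is double-bonded to N8, and N8 carries the formal positive charge, the cyclopropyl group and the formally negative oxygen O4. In partner B the terminal carbon C6 is triple-bonded to C1, and C1 carries a methylene link to the dimethylamide group. Two bonds form, C3-C6 and O4-C1, so a ring closes through C1, C6, C3, N8 and O4. That ring is five-membered in the drawn product, where C1 and C6 stay joined by a double bond and C3-N8 drops to a single bond.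

The forecaster judged the dimethylamide group to be neither strongly withdrawing at the triple bond nor large at the reacting carbons. It reasoned that the triple bond of partner B was unactivated. It argued that addition across a triple bond would carry a heavier distortion cost than addition across a double bond. Both points should lift the barrier above the separated molecules, and the forecaster guessed a figure for it. The forecaster reasoned that both new bonds would form in one transition state. It expected C3-C6 to be the shorter of the two there because it would join the atoms with the best orbital match and the softer centres. O4-C1 should be the longer one. Both distances should stay above bonded values, and the forecaster guessed a separate length for each. The triple bond should bend only slightly and the nitrogen of partner A should pyramidalise only slightly. The forecaster concluded that the transition state would be early because the ring-forming addition should be exothermic.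

The height of the climb comes first. Unless something else is named, barriers are counted from the separated molecules and given in electronic energy, in the gas phase, at ωB97M-V/def2-TZVP//B3LYP-D3(BJ)/def2-SVP. For this step, with the saddle point and the minima on both sides kept as optimised at B3LYP-D3(BJ)/def2-SVP, the barrier in electronic energy above the separated molecules in the gas phase comes to 5.2 kcal/mol at B3LYP-D3(BJ)/def2-SVP, 11.6 kcal/mol at M06-2X/6-311+G(d,p), 8.6 kcal/mol at M06-2X/6-31G(d), 9.6 kcal/mol at PBE0-D3(BJ)/def2-TZVP and 11.5 kcal/mol at ωB97M-V/def2-TZVP. The blind forecast of 16.0 kcal/mol for the barrier in electronic energy above the separated molecules at ωB97M-V/def2-TZVP//B3LYP-D3(BJ)/def2-SVP in the gas phase came out 4.5 kcal/mol too high.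

Two kinds of energy then describe the partners at the transition state. The electronic distortion energy of partner A at B3LYP-D3(BJ)/def2-SVP in the gas phase, 13.1 kcal/mol, and that of partner B, 13.4 kcal/mol, are about the same. The distorted partners meet with an electronic interaction energy of -21.4 kcal/mol between the two distorted partners at the transition state at B3LYP-D3(BJ)/def2-SVP in the gas phase. On the frontier orbitals of the separate partners, the gap from the HOMO of partner B to the LUMO of partner A at B3LYP-D3(BJ)/def2-SVP, 6.0 eV, is smaller than the gap from the HOMO of partner A to the LUMO of partner B at B3LYP-D3(BJ)/def2-SVP, 6.7 eV.

The geometry is next. The transition state has a single imaginary frequency of 421i cm-1, and the path has a single stage. At the carbon end of the new ring, the optimised structure has C3-C6 at 2.12 Å at the transition state. The forecast of 2.20 Å for C3-C6 came out 0.08 Å too long, which counts as a hit. The path ends with C3-C6 at 1.51 Å at the product end of the path. At the oxygen end, the structure has O4-C1 at 2.21 Å at the transition state. The forecast of 2.38 Å for O4-C1 came out 0.17 Å too long. That path ends with O4-C1 at 1.37 Å at the product end of the path.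

There remains the question of how far the bonds have come, and here by bond order is meant the Wiberg bond order in the IAO basis, by charge the IAO charge, at B3LYP-D3(BJ)/def2-SVP. The two new bonds show a C3-C6 bond order of 0.38 at the transition state and an O4-C1 bond order of 0.27. The bonds already drawn in the partners show a C3-N8 bond order of 1.38, a C6-C1 bond order of 2.49 and an N8-O4 bond order of 1.22. Of the stretching of the two forming bonds in the imaginary mode, C3-C6 makes up 68%. C3-C6 stands at 38% of its change in bond order at the transition state, and O4-C1 stands at 26% of its change in bond order. The two forming bonds have made 32% of their change in bond order on average, and the calculation adds a synchronicity of 0.82 at the transition state. The blind forecast that the transition state would be early holds: the transition state is early.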